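Read the drawing: `CS(=O)(=O)[N:5]=[N+:2]=[N-:9].CS(=O)(=O)[C:1](C)=[CH2:4]>>CS(=O)(=O)[N:5]1[N:2]=[N:9][C@:1](C)(S(C)(=O)=O)[CH2:4]1`. N5 carries a sulfonyl group, N2 stands in the middle of the azide chain with the formal plus, and N9 is its far end with the formal minus. C1 carries a methyl and a sulfonyl group, and C4 is a methylene end. N5-C4 and N9-C1 form, C4-C1 and N5-N2 each drop to a single bond, and a ring of five atoms closes. As drawn, from left to right, this step is a 1,3-dipolar cycloaddition of an azide to an alkene.

The forecaster reasoned that the sulfonyl group on N5 makes the azide an electrophilic dipole. The forecaster reasoned that the sulfonyl group on C1 drains the double bond as well, so that both partners should be electron-poor. It expected a weak polar contribution and a barrier near the higher end for azides. It thought the methyl on C1 would add mild resistance. The forecaster reasoned that two pi bonds are traded for two new sigma bonds. It expected that trade to be strongly downhill. The loss of the azide's cumulated bonding and the load around C1 should trim the gain somewhat.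

Now the energies. The level is ωB97M-V/def2-TZVP//B3LYP-D3(BJ)/def2-SVP in the gas phase, the energies are given in electronic energy and a barrier is counted from the separated molecules, unless something else is named. The calculation gives an 18.2 kcal/mol barrier above the separated molecules, in electronic energy at ωB97M-V/def2-TZVP//B3LYP-D3(BJ)/def2-SVP in the gas phase. The blind forecast of 22.0 kcal/mol for the barrier in electronic energy above the separated molecules at ωB97M-V/def2-TZVP//B3LYP-D3(BJ)/def2-SVP in the gas phase was 3.8 kcal/mol too high.

Next, the kind of energy. With zero-point energy in, the saddle point carries a 19.3 kcal/mol barrier above the separated molecules, in electronic energy with zero-point energy at ωB97M-V/def2-TZVP//B3LYP-D3(BJ)/def2-SVP in the gas phase. Enthalpy gives an 18.8 kcal/mol barrier above the separated molecules, in enthalpy at ωB97M-V/def2-TZVP//B3LYP-D3(BJ)/def2-SVP in the gas phase. Free energy makes it a 33.3 kcal/mol barrier above the separated molecules, in free energy (harmonic, 1 atm) at ωB97M-V/def2-TZVP//B3LYP-D3(BJ)/def2-SVP in the gas phase. The treatment of low modes after Grimme places each vibration's entropy between that of a harmonic oscillator and that of a free rotor, closer to the rotor the softer the vibration, while zero-point energy and enthalpy stay harmonic. That version shows a 33.6 kcal/mol barrier above the separated molecules, in free energy (low modes after Grimme, 1 atm) at ωB97M-V/def2-TZVP//B3LYP-D3(BJ)/def2-SVP in the gas phase. The standard state gets the last turn, with a 31.4 kcal/mol barrier above the separated molecules, in free energy (harmonic, 1 M) at ωB97M-V/def2-TZVP//B3LYP-D3(BJ)/def2-SVP in the gas phase and a 31.7 kcal/mol barrier above the separated molecules, in free energy (low modes after Grimme, 1 M) at ωB97M-V/def2-TZVP//B3LYP-D3(BJ)/def2-SVP in the gas phase.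

Now swap the level. On the geometries optimised at B3LYP-D3(BJ)/def2-SVP, the saddle point's and those of the minima on both sides, the barrier in electronic energy above the separated molecules in the gas phase comes to 9.0 kcal/mol at B3LYP-D3(BJ)/def2-SVP, 15.3 kcal/mol at B3LYP-D3(BJ)/def2-TZVP, 21.0 kcal/mol at ωB97X-D/def2-TZVP and 18.2 kcal/mol at ωB97M-V/def2-TZVP. Read as shifts, in electronic energy in the gas phase, the change from B3LYP-D3(BJ)/def2-SVP to B3LYP-D3(BJ)/def2-TZVP//B3LYP-D3(BJ)/def2-SVP raises the barrier, counted from the separated molecules, by 6.3 kcal/mol, and in electronic energy in the gas phase, the change from B3LYP-D3(BJ)/def2-SVP to ωB97X-D/def2-TZVP//B3LYP-D3(BJ)/def2-SVP raises the barrier, counted from the separated molecules, by 12.0 kcal/mol.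

Solvent models come last. The barrier, counted from the separated molecules, rises by 4.1 kcal/mol on the way from the gas phase into a conductor-like polarizable continuum model of acetonitrile, at B3LYP-D3(BJ)/def2-SVP, in electronic energy, while the barrier, counted from the separated molecules, rises by 2.0 kcal/mol on the way from the gas phase into the SMD (solvation model based on density) continuum model of acetonitrile, at B3LYP-D3(BJ)/def2-SVP, in electronic energy. For the other medium, the barrier, counted from the separated molecules, rises by 2.2 kcal/mol on the way from the gas phase into a conductor-like polarizable continuum model of toluene, at B3LYP-D3(BJ)/def2-SVP, in electronic energy, while the barrier, counted from the separated molecules, moves by 0.4 kcal/mol on the way from the gas phase into the SMD (solvation model based on density) continuum model of toluene, at B3LYP-D3(BJ)/def2-SVP, in electronic energy: the two values count as about the same.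

Where does the step lead? The path closes with a -23.9 kcal/mol reaction energy between the minima at the two ends of the path, in electronic energy at ωB97M-V/def2-TZVP//B3LYP-D3(BJ)/def2-SVP in the gas phase. The geometry's own level has a -20.3 kcal/mol reaction energy between the minima at the two ends of the path, in electronic energy at B3LYP-D3(BJ)/def2-SVP in the gas phase. The ledger also shows a -31.2 kcal/mol reaction energy between the separate, relaxed molecules of the two sides, in electronic energy at ωB97M-V/def2-TZVP//B3LYP-D3(BJ)/def2-SVP in the gas phase. The blind forecast of -33.0 kcal/mol for the reaction energy in electronic energy between the separate, relaxed molecules of the two sides at ωB97M-V/def2-TZVP//B3LYP-D3(BJ)/def2-SVP in the gas phase was 1.8 kcal/mol too low, which counts as a hit.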